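`C[C:4]1(O)N[C:6]1(N[C:2](O)=[O:8])[OH:7]`

Six bonds to track, by label: C2-C4, O8-H7, C4-C6, O7-H7, C6-O7 and C2-O8, all in `C[C:4]1(O)N[C:6]1(N[C:2](O)=[O:8])[OH:7]>>C[C:4]1(O)N[C:6](=[O:7])N[C:2]1(O)[OH:8]`. A class here gathers steps in which the same bonds change; in this step a carbon-carbon bond forms, a hydrogen-oxygen bond forms, a carbon-carbon bond breaks, a hydrogen-oxygen bond breaks, a carbon-oxygen single bond becomes a double bond and a carbon-oxygen double bond becomes a single bond; its fellow members are steps that start from one molecule, from two public data sets, recomputed here. The sorting looks at the changing bonds and at which of them share an atom, at nothing beyond in the molecule; the members hold up to 10 non-hydrogen atoms.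

Reactant first, for my own reference: an aziridine with a carbamic acid group on one ring carbon. Its three-membered ring holds C4, C6 and a nitrogen carrying a hydrogen. C4 bears a methyl group and a hydroxyl group. C6 bears the hydroxyl group O7-H7 and an exocyclic nitrogen, also carrying a hydrogen, and that nitrogen links on to C2. C2 is the acid carbon: it has a hydroxyl group, the double bond to O8, and that same nitrogen.

Now the changes. C2-C4 forms, joining the acid carbon to the ring carbon with the methyl group. C4-C6 breaks, which opens the aziridine between its two carbons. O7-H7 breaks and O8-H7 forms. C6-O7 rises to a double bond, and C2-O8 drops to a single bond. At the saddle point the reacting atoms form a ring of six atoms: C2, C4, C6, O7, H7 and O8, in that sequence round the ring.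

The product `C[C:4]1(O)N[C:6](=[O:7])N[C:2]1(O)[OH:8]` is a five-membered cyclic urea. New in it are the ring of C2, C4, C6 and both nitrogens, the carbonyl at C6, and two hydroxyl groups on C2, one of them O8-H7; C4 now bears C2 in place of C6.

The geometries come from B3LYP-D3(BJ)/def2-SVP; the barriers, electronic energies in the gas phase, count from the minimum at the reactant end of the path. 66.7 kcal/mol at B3LYP/def2-SVP, 64.6 kcal/mol at B3LYP-D3(BJ)/def2-SVP: this step's barrier moves by -2.1 kcal/mol between the two. Over 178 steps of the class, computed alike, that change has a median of -0.9 kcal/mol; its middle eight tenths run from -1.9 kcal/mol to 0.0 kcal/mol: this step lies under the lower end of that span. A median move of -0.9 kcal/mol is less than the scatter around it: the allowance counts for more than the median; for a next step of this class computed alike, add the class's median to its barrier at B3LYP/def2-SVP and allow 1.0 kcal/mol either way for the barrier at B3LYP-D3(BJ)/def2-SVP: it held in eight of ten or more of these steps. With nothing added this step's barriers at B3LYP/def2-SVP and at B3LYP-D3(BJ)/def2-SVP lie 2.1 kcal/mol apart; once the median is added the distance is 1.2 kcal/mol (the sum: 65.8 kcal/mol): outside the allowance. This step is itself among the 178 steps counted.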